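Look first at what sits on the reacting atoms of the two partners, `COC(=O)C[N:4]=[N+:7]=[N-:8]` and `CCC[CH:2]=[CH2:9]`. In the azide, N4 carries a methylene, and that methylene carries the ester group. N7 is the central nitrogen with its positive formal charge, and N8 is the terminal one with the negative charge. In the alkene, C2 carries a propyl chain, while C9 is a bare methylene end. Now what becomes of them? The step as drawn runs `COC(=O)C[N:4]=[N+:7]=[N-:8].CCC[CH:2]=[CH2:9]>>CCC[C@H:2]1[N:8]=[N:7][N:4](CC(=O)OC)[CH2:9]1`. The step drawn here, read from left to right, is a 1,3-dipolar cycloaddition of an azide to an alkene. Two bonds are new: N4-C9 forms and N8-C2 forms. C9-C2 drops to a single bond, and N4-N7 drops to a single bond as well. The product holds a ring of five atoms.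

What would you look for before any calculation? The forecaster reasoned that neither partner was activated. It thought that the ester would lower the azide's orbital energies only weakly. The forecaster expected a sluggish addition. The forecaster reasoned that trading a carbon-carbon pi bond and the azide's cumulated pi system for two new carbon-nitrogen bonds should release energy. It thought that a weak ring rich in nitrogen would hold that release back.

So how high is the barrier? Fix the terms now. Unless the sentence names something else, read every energy as electronic energy at ωB97M-V/def2-TZVP on geometries from B3LYP-D3(BJ)/def2-SVP in the gas phase and every barrier as measured from the separated molecules. The calculation gives the saddle point a barrier of 18.9 kcal/mol in electronic energy above the separated molecules at ωB97M-V/def2-TZVP//B3LYP-D3(BJ)/def2-SVP in the gas phase. The blind forecast of 23.0 kcal/mol for the barrier in electronic energy above the separated molecules at ωB97M-V/def2-TZVP//B3LYP-D3(BJ)/def2-SVP in the gas phase was 4.1 kcal/mol too high.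

From where do you count, though? Begin at the complex of the two partners and you read a barrier of 23.6 kcal/mol in electronic energy above the complex of the two partners at ωB97M-V/def2-TZVP//B3LYP-D3(BJ)/def2-SVP in the gas phase. Now turn to the level of the geometries and compare the two zeros there. Counted from the complex of the two partners the barrier in electronic energy at B3LYP-D3(BJ)/def2-SVP in the gas phase is 7.0 kcal/mol higher than counted from the separated molecules. Keep basis-set superposition in mind: with a double-zeta basis, partners that sit close use each other's basis functions, so the complex and the saddle point both come out a few kcal/mol too low relative to the separated molecules.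

And if you keep the geometries and change the method? On the geometries optimised at B3LYP-D3(BJ)/def2-SVP, the saddle point's and those of the minima on both sides, the barrier in electronic energy above the separated molecules in the gas phase comes to 12.6 kcal/mol at B3LYP-D3(BJ)/def2-SVP, 12.6 kcal/mol at PBE0-D3(BJ)/def2-SVP, 18.1 kcal/mol at ωB97X-D/6-311+G(d,p), 20.8 kcal/mol at ωB97X-D/def2-TZVP and 18.9 kcal/mol at ωB97M-V/def2-TZVP. Go through them one by one against the geometry's own level. To begin, set against B3LYP-D3(BJ)/def2-SVP, PBE0-D3(BJ)/def2-SVP//B3LYP-D3(BJ)/def2-SVP moves the barrier, counted from the separated molecules, by 0.0 kcal/mol: the two values count as about the same; both barriers are in electronic energy in the gas phase. Next, set against B3LYP-D3(BJ)/def2-SVP, ωB97X-D/6-311+G(d,p)//B3LYP-D3(BJ)/def2-SVP raises the barrier, counted from the separated molecules, by 5.5 kcal/mol; both barriers are in electronic energy in the gas phase. Finally, set against B3LYP-D3(BJ)/def2-SVP, ωB97X-D/def2-TZVP//B3LYP-D3(BJ)/def2-SVP raises the barrier, counted from the separated molecules, by 8.2 kcal/mol; both barriers are in electronic energy in the gas phase.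

Where does the step lead? The path shows a -28.6 kcal/mol reaction energy in electronic energy between the minima at the two ends of the path at ωB97M-V/def2-TZVP//B3LYP-D3(BJ)/def2-SVP in the gas phase. The same path also shows a -24.0 kcal/mol reaction energy in electronic energy between the minima at the two ends of the path at B3LYP-D3(BJ)/def2-SVP in the gas phase. The two sides show a -33.9 kcal/mol reaction energy in electronic energy between the separate, relaxed molecules of the two sides at ωB97M-V/def2-TZVP//B3LYP-D3(BJ)/def2-SVP in the gas phase. The blind forecast of -28.0 kcal/mol for the reaction energy in electronic energy between the separate, relaxed molecules of the two sides at ωB97M-V/def2-TZVP//B3LYP-D3(BJ)/def2-SVP in the gas phase was 5.9 kcal/mol too high.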